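Take this step: `c1ccc(-[n:6]2[n:9][cH:5][n:7][n:4]2)cc1>>c1ccc([N-:6][N+:9]#[CH:5])cc1.[N:7]#[N:4]`. Two bonds have to break, C5-N7 and N6-N4, and the drawing asks for no bond between atoms that start apart. What do those two bonds do in the molecule on the left? You have a five-membered ring of N6, N9, C5, N7 and N4, with the phenyl group on N6, and N4 and N7 are bonded to each other. C5-N7 ties one of that pair to the ring, and N6-N4 ties the other. Cut both, and where does each atom end up? N4 and N7 leave as `[N:7]#[N:4]`, with N4-N7 drawn as a triple bond. Everything else stays on the phenyl group as `[CH:5]#[N+:9][N-:6]c1ccccc1`: N9 stands between N6 and C5, N6 carries the negative formal charge, N9 carries the positive one, and C5-N9 is drawn as a triple bond. The step drawn here, read from left to right, is a loss of dinitrogen from a 2-substituted tetrazole to a nitrile imine.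

Now to the energy. You have one saddle point and a minimum on each side, all optimised at B3LYP-D3(BJ)/def2-SVP, and each of the other levels here is a single point on those structures. So three questions are open. How high is the barrier at the level of the geometry? What do the other levels give for it? And how far from the first value does each of them lie? The level is B3LYP-D3(BJ)/def2-SVP in the gas phase, the energies are given in electronic energy and a barrier is counted from the reactant at its lowest located minimum, unless something else is named. For the step you have just read off the structures, the calculation finds a barrier that comes to 40.6 kcal/mol in electronic energy above the reactant at its lowest located minimum at B3LYP-D3(BJ)/def2-SVP in the gas phase.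

Keep those structures and change the level. The first single point brings a barrier that comes to 40.4 kcal/mol in electronic energy above the reactant at its lowest located minimum at B3LYP/6-31G(d)//B3LYP-D3(BJ)/def2-SVP in the gas phase. The second one comes out with a barrier that comes to 47.5 kcal/mol in electronic energy above the reactant at its lowest located minimum at M06-2X/def2-TZVP//B3LYP-D3(BJ)/def2-SVP in the gas phase. The third one stands at a barrier that comes to 48.4 kcal/mol in electronic energy above the reactant at its lowest located minimum at ωB97M-V/def2-TZVP//B3LYP-D3(BJ)/def2-SVP in the gas phase.

What about the two ends of the step, with the ring on one side and the two products on the other? Here you start again from the level of the geometry, which has a 21.5 kcal/mol reaction energy in electronic energy between the separate, relaxed molecules of the two sides at B3LYP-D3(BJ)/def2-SVP in the gas phase. The first single point brings a 20.4 kcal/mol reaction energy in electronic energy between the separate, relaxed molecules of the two sides at B3LYP/6-31G(d)//B3LYP-D3(BJ)/def2-SVP in the gas phase. The second one comes out with a 19.0 kcal/mol reaction energy in electronic energy between the separate, relaxed molecules of the two sides at M06-2X/def2-TZVP//B3LYP-D3(BJ)/def2-SVP in the gas phase. The third one stands at a 22.2 kcal/mol reaction energy in electronic energy between the separate, relaxed molecules of the two sides at ωB97M-V/def2-TZVP//B3LYP-D3(BJ)/def2-SVP in the gas phase.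

Back to the barrier, and to the last of the three questions. How far does each single point lie from the level of the geometry? Take them in the same order as before. Going from B3LYP-D3(BJ)/def2-SVP to B3LYP/6-31G(d)//B3LYP-D3(BJ)/def2-SVP, in electronic energy in the gas phase, moves the barrier, counted from the reactant at its lowest located minimum, by 0.2 kcal/mol: the two values count as about the same. What about the second one? Going from B3LYP-D3(BJ)/def2-SVP to M06-2X/def2-TZVP//B3LYP-D3(BJ)/def2-SVP, in electronic energy in the gas phase, raises the barrier, counted from the reactant at its lowest located minimum, by 6.9 kcal/mol. And the third? Going from B3LYP-D3(BJ)/def2-SVP to ωB97M-V/def2-TZVP//B3LYP-D3(BJ)/def2-SVP, in electronic energy in the gas phase, raises the barrier, counted from the reactant at its lowest located minimum, by 7.8 kcal/mol.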